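The forecaster saw the structures, the bonds that change, the level and the medium. It saw no number from the calculation, and neither do I at this point. I start from the same place.

The step is this: `O=C(C[S:3][O:7][CH2:1][C:5]#[CH:9])C(F)(F)F>>O=C(C[S@:3]([CH:9]=[C:5]=[CH2:1])=[O:7])C(F)(F)F`.

I read the left side atom by atom. S3 carries a methylene group, and that methylene leads to the ketone beside the trifluoromethyl group. S3 is also bonded to O7. O7 is bonded to C1, C1 to C5, and C5 is triple-bonded to the terminal carbon C9.

Now the right side. C9 is bonded to S3, O7 is doubly bonded to S3, and C9, C5 and C1 form an allene. So C9-S3 forms and C1-O7 breaks. O7-S3 rises to a double bond, and so does C5-C1, while C9-C5 drops from a triple to a double bond. The reacting atoms S3, O7, C1, C5 and C9 form a ring of five atoms at the transition state.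

As drawn, from left to right, this step is a [2,3]-sigmatropic rearrangement of a propargylic sulfenate to an allenyl sulfoxide.

Now the forecaster's reasoning, kept short. The forecaster reasoned that a lone pair on S3 would add to C9 as the carbon-oxygen bond breaks. It thought the trifluoromethyl ketone should dull the nucleophilicity of S3 and raise the barrier. It also thought the propargylic carbon-oxygen bond would loosen easily. The forecaster concluded that the penalty should stay small, and it settled on one figure for the barrier. The forecaster pictured C1-O7 as clearly stretched at the transition state. It expected C9-S3 to stay long because sulfur is large. The forecaster judged both bond changes to be about level, and it concluded that the transition state would be central.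

I go to the calculation and begin with the carbon-oxygen bond. The path opens with C1-O7 measuring 1.44 Å at the reactant end of the path. The optimised saddle point has C1-O7 measuring 1.97 Å at the transition state. The forecast of 1.95 Å for C1-O7 is 0.02 Å shorter than the calculated value and counts as a hit.

Next I take the bond to sulfur. The path closes with C9-S3 measuring 1.84 Å at the product end of the path. The saddle point itself has C9-S3 measuring 2.36 Å at the transition state. The forecast of 2.35 Å for C9-S3 is 0.01 Å shorter than the calculated value and counts as a hit.

Lengths alone do not finish the geometry, so I add a second measure, and by bond order is meant the Wiberg bond order in the IAO basis, by charge the IAO charge, at B3LYP-D3(BJ)/def2-SVP. The saddle point carries a bond order of 0.37 for C9-S3 at the transition state and a bond order of 0.41 for C1-O7. The three remaining bonds of the ring stand at a bond order of 1.46 for C5-C1, a bond order of 1.18 for O7-S3 and a bond order of 2.36 for C9-C5.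

How far along is each changing bond? C9-S3 has made 45% of its change in bond order, and C1-O7 has made 56% of its change in bond order. On average the two forming and breaking bonds stand at 50% of their change in bond order, and the calculation adds a synchronicity of 0.89 at the transition state. As for the course of the reaction, the path runs in one stage. The blind forecast that the transition state would be central holds: the saddle point is central.

I still owe the energy, so I fix the convention now: what follows is electronic energy with zero-point energy at ωB97M-V/def2-TZVP on geometries from B3LYP-D3(BJ)/def2-SVP in the gas phase wherever nothing else is named, with each barrier counted from the reactant at its lowest located minimum. Between the two sides of the step the calculation places a reaction energy of -2.2 kcal/mol in electronic energy with zero-point energy between the separate, relaxed molecules of the two sides at ωB97M-V/def2-TZVP//B3LYP-D3(BJ)/def2-SVP in the gas phase.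

The climb to the saddle point is the last question. On the geometries optimised at B3LYP-D3(BJ)/def2-SVP, the saddle point's and those of the minima on both sides, the barrier in electronic energy with zero-point energy above the reactant at its lowest located minimum in the gas phase comes to 20.6 kcal/mol at B3LYP-D3(BJ)/def2-SVP, 14.7 kcal/mol at B3LYP-D3(BJ)/def2-TZVP, 28.7 kcal/mol at M06-2X/6-31G(d), 22.6 kcal/mol at ωB97X-D/def2-TZVP and 23.0 kcal/mol at ωB97M-V/def2-TZVP. The blind forecast of 19.0 kcal/mol for the barrier in electronic energy with zero-point energy above the reactant at its lowest located minimum at ωB97M-V/def2-TZVP//B3LYP-D3(BJ)/def2-SVP in the gas phase lies 4.0 kcal/mol under the calculated value.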